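`[N-:8]=[N+:7]=[O:1].COC(=O)[C:6](NC(C)=O)=[CH2:5]`

Two groups sit on the alkene carbon C6 in `[N-:8]=[N+:7]=[O:1].COC(=O)[C:6](NC(C)=O)=[CH2:5]>>COC(=O)[C@:6]1(NC(C)=O)[O:1][N:7]=[N:8][CH2:5]1`: a methyl ester group, joined through its carbonyl carbon, and an acetamido group, joined through its nitrogen; the neighbouring alkene carbon C5 is a bare methylene end.

The step drawn here, read from left to right, is a 1,3-dipolar cycloaddition of nitrous oxide to an alkene.

On the left stand two molecules. The first, `[N-:8]=[N+:7]=[O:1]`, is nitrous oxide, an unbranched chain of three atoms, N8, N7 and O1, drawn with a double bond on each side of N7, a formal positive charge on N7 and a formal negative charge on N8. The second, `[CH2:5]=[C:6](NC(C)=O)C(=O)OC`, is the alkene, in which C6 and C5 share a double bond. On the right stands one molecule, `COC(=O)[C@@:6]1(NC(C)=O)[CH2:5][N:8]=[N:7][O:1]1`, which contains a ring of five atoms: O1, N7, N8, C5 and C6. Two bonds are new on the product side: O1-C6 joins the oxygen end of the chain to the substituted alkene carbon, and N8-C5 joins the terminal nitrogen to the methylene end. No bond between the drawn atoms is gone outright: C6-C5 drops to a single bond, and O1-N7 drops to a single bond. The formal charges on N7 and N8 are absent from the product as drawn. C6 is a stereocentre in the product, drawn as a single configuration.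

A single level serves throughout, B3LYP-D3(BJ)/def2-SVP in the gas phase, for geometries and harmonic frequencies too; each reaction energy is the difference between the separate, relaxed molecules of the two sides: what the product side has, less what the reactant side has; in this class two molecules become one; 298.15 K, every species an ideal gas at 1 atm. This step's reaction energy: -2.1 kcal/mol in electronic energy, 12.0 kcal/mol in free energy; the correction is +14.1 kcal/mol. The entropy term alone comes to +12.9 kcal/mol: the product is one molecule where two moved and turned freely, and that motion is now vibration; the rest of the correction, +1.2 kcal/mol, is zero-point energy and thermal enthalpy. Whatever the class, over 22,021 computed steps in which two molecules become one, the largest with 28 non-hydrogen atoms, the corrections centre on a median of +18.1 kcal/mol, with four in five between +16.1 kcal/mol and +19.7 kcal/mol; without a class to go by, the estimate is the electronic reaction energy plus 18.1 kcal/mol, give or take 2.0 kcal/mol. That count is mostly of cycloadditions, though, and a whole class of any kind can lie outside its margin, often at about 15 kcal/mol. Counting this class alone, 152 steps give a median correction of +14.3 kcal/mol, four in five between +13.6 kcal/mol and +15.3 kcal/mol; this step lies inside that range. To estimate the reaction energy in free energy of a further step of this class, add 14.3 kcal/mol to its electronic reaction energy and allow 1.0 kcal/mol, that range's farthest reach from its median; what the margin covers is the correction's spread, not the error of a reaction energy. For this step the coarser estimate is 16.0 kcal/mol, the computed value 12.0 kcal/mol: 4.0 kcal/mol away, outside the coarser rule's margin of 2.0 kcal/mol. By the class's rule the estimate is -2.1 kcal/mol plus 14.3 kcal/mol, or 12.2 kcal/mol: a gap of 0.2 kcal/mol to the computed 12.0 kcal/mol, inside that rule's margin of 1.0 kcal/mol; here the class's rule comes nearer.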